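Question: how high is the barrier of the degenerate rearrangement `Br[C:8](=[CH2:7])[CH2:4][CH2:2][C:3](Br)=[CH2:9]>>Br[C:8]([CH2:7][CH2:9][C:3](Br)=[CH2:2])=[CH2:4]`, and which number is meant by that word?

Read the structures as drawn. The reactant `C=C(Br)CCC(=C)Br` is a chain of six carbon atoms with a methylene end on either side. C8 and C3 each carry a bromine atom and a double bond to a terminal methylene group, C7 and C9. The two saturated carbons C4 and C2 link the two vinyl bromide units. In the step the bond C7-C9 forms and the bond C4-C2 breaks. C8-C4 rises to a double bond, and C2-C3 rises to a double bond. C7-C8 drops to a single bond, and C3-C9 drops to a single bond. At the transition state the reacting atoms form a ring of six atoms, in the boat shape. The product `C=C(Br)CCC(=C)Br` is written with the same string as the reactant.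

The forecaster reasoned that a product identical to the reactant should leave no energy difference between the two sides. For the climb, the forecaster thought that the unsubstituted chair case should serve as the base value. It reasoned that the boat shape would cost an extra penalty through eclipsing along the forming and breaking bonds. The forecaster judged that bromine on the middle carbons of the two three-carbon fragments would change things only slightly, toward an easier passage.

An energy needs its convention: unless something else is named, an energy here is an electronic energy at ωB97M-V/def2-TZVP on geometries from B3LYP-D3(BJ)/def2-SVP in the gas phase, and a barrier is counted from the reactant at its lowest located minimum. For the balance of the two sides, the blind forecast of 0.0 kcal/mol for the reaction energy in electronic energy between the separate, relaxed molecules of the two sides at ωB97M-V/def2-TZVP//B3LYP-D3(BJ)/def2-SVP in the gas phase was exactly right, which counts as a hit. At the saddle point the calculation finds a barrier of 46.5 kcal/mol in electronic energy above the reactant at its lowest located minimum at ωB97M-V/def2-TZVP//B3LYP-D3(BJ)/def2-SVP in the gas phase. On the height of the climb, the blind forecast of 38.0 kcal/mol for the barrier in electronic energy above the reactant at its lowest located minimum at ωB97M-V/def2-TZVP//B3LYP-D3(BJ)/def2-SVP in the gas phase was 8.5 kcal/mol too low.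

Now the kind of energy. With the vibrational ground level included, going from electronic energy to electronic energy with zero-point energy at B3LYP-D3(BJ)/def2-SVP in the gas phase lowers the barrier, counted from the reactant at its lowest located minimum, by 1.5 kcal/mol. The enthalpy of activation is the difference in heat content between saddle point and reactant, thermal terms included. For it, going from electronic energy to enthalpy at B3LYP-D3(BJ)/def2-SVP in the gas phase lowers the barrier, counted from the reactant at its lowest located minimum, by 1.9 kcal/mol. Then comes the free energy: going from electronic energy to free energy (harmonic, 1 atm) at B3LYP-D3(BJ)/def2-SVP in the gas phase moves the barrier, counted from the reactant at its lowest located minimum, by 0.3 kcal/mol, which counts as about the same. With the other treatment of the low modes, the optimised structures yield a barrier of 46.4 kcal/mol in free energy (low modes after Grimme, 1 atm) above the reactant at its lowest located minimum at ωB97M-V/def2-TZVP//B3LYP-D3(BJ)/def2-SVP in the gas phase. After the change of standard state the harmonic value stands as a barrier of 46.8 kcal/mol in free energy (harmonic, 1 M) above the reactant at its lowest located minimum at ωB97M-V/def2-TZVP//B3LYP-D3(BJ)/def2-SVP in the gas phase.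

Finally the starting point of the count. The same saddle point also has a barrier of 45.0 kcal/mol in electronic energy above the minimum at the reactant end of the path at ωB97M-V/def2-TZVP//B3LYP-D3(BJ)/def2-SVP in the gas phase.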